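How high is the barrier of the step `C/[C:8]([CH:6]=[CH2:9])=[CH:3]\COC/[CH:1]=[CH:7]/F>>C[C:8]1=[CH:6][CH2:9][C@H:7](F)[C@H:1]2COC[C@H:3]12`, and how far does that number differ from one level of theory to the next?

Two bonds have to be made, C9-C7 and C3-C1, and no atom leaves. C8-C3 drops to a single bond, C9-C6 drops to a single bond and C7-C1 drops to a single bond, while C6-C8 rises to a double bond. C7 carries the fluorine, C8 carries the methyl group, and a chain of two methylene groups around one oxygen ties C3 to C1. In the product, the six-membered carbon ring C8, C6, C9, C7, C1, C3 shares the C3-C1 bond with a five-membered ring that holds the oxygen. The step drawn here, read from left to right, is an intramolecular Diels-Alder reaction.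

The reactant, the product and the saddle point between them were optimised at B3LYP-D3(BJ)/def2-SVP, and the ring fusion at that saddle point is trans. Every other level named below is a single point on these geometries. Three questions are open: what barrier does each level give, what reaction energy does each level give, and how far does each barrier lie from the value at the geometry's own level?

Unless the sentence names something else, read every energy as electronic energy at B3LYP-D3(BJ)/def2-SVP in the gas phase and every barrier as measured from the reactant at its lowest located minimum. To reach the saddle point, the reactant has to cross a 26.2 kcal/mol barrier in electronic energy above the reactant at its lowest located minimum at B3LYP-D3(BJ)/def2-SVP in the gas phase. The single points start with a 31.1 kcal/mol barrier in electronic energy above the reactant at its lowest located minimum at B3LYP/6-31G(d)//B3LYP-D3(BJ)/def2-SVP in the gas phase. Beside it stands a 30.4 kcal/mol barrier in electronic energy above the reactant at its lowest located minimum at B3LYP/def2-SVP//B3LYP-D3(BJ)/def2-SVP in the gas phase. The next single point yields a 25.9 kcal/mol barrier in electronic energy above the reactant at its lowest located minimum at PBE0-D3(BJ)/def2-TZVP//B3LYP-D3(BJ)/def2-SVP in the gas phase. The series closes with a 30.9 kcal/mol barrier in electronic energy above the reactant at its lowest located minimum at ωB97M-V/def2-TZVP//B3LYP-D3(BJ)/def2-SVP in the gas phase.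

Now the energy of the whole step, from the reactant to the bicyclic product. The geometry's own level gives a reaction energy of -36.5 kcal/mol in electronic energy between the reactant and the product, each at its lowest located minimum at B3LYP-D3(BJ)/def2-SVP in the gas phase. The single points, in the same order, begin with a reaction energy of -33.7 kcal/mol in electronic energy between the reactant and the product, each at its lowest located minimum at B3LYP/6-31G(d)//B3LYP-D3(BJ)/def2-SVP in the gas phase. Next comes a reaction energy of -34.0 kcal/mol in electronic energy between the reactant and the product, each at its lowest located minimum at B3LYP/def2-SVP//B3LYP-D3(BJ)/def2-SVP in the gas phase. The third entry is a reaction energy of -42.1 kcal/mol in electronic energy between the reactant and the product, each at its lowest located minimum at PBE0-D3(BJ)/def2-TZVP//B3LYP-D3(BJ)/def2-SVP in the gas phase. The series closes with a reaction energy of -39.9 kcal/mol in electronic energy between the reactant and the product, each at its lowest located minimum at ωB97M-V/def2-TZVP//B3LYP-D3(BJ)/def2-SVP in the gas phase.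

What does the dispersion term do to the barrier? At B3LYP-D3(BJ)/def2-SVP, in electronic energy, the D3(BJ) dispersion term lowers the barrier, counted from the reactant at its lowest located minimum, by 4.2 kcal/mol. And how far does each single point lie from the geometry's own level? To begin with, going from B3LYP-D3(BJ)/def2-SVP to B3LYP/6-31G(d)//B3LYP-D3(BJ)/def2-SVP, in electronic energy in the gas phase, raises the barrier, counted from the reactant at its lowest located minimum, by 4.9 kcal/mol. In the next comparison, going from B3LYP-D3(BJ)/def2-SVP to PBE0-D3(BJ)/def2-TZVP//B3LYP-D3(BJ)/def2-SVP, in electronic energy in the gas phase, moves the barrier, counted from the reactant at its lowest located minimum, by 0.3 kcal/mol: the two values count as about the same. Finally, going from B3LYP-D3(BJ)/def2-SVP to ωB97M-V/def2-TZVP//B3LYP-D3(BJ)/def2-SVP, in electronic energy in the gas phase, raises the barrier, counted from the reactant at its lowest located minimum, by 4.7 kcal/mol.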